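Look at `N#Cc1ccc([C@H:6]([O:7][CH:4]=[CH2:3])[CH:1]=[CH2:2])cc1` with me and read off what sits where. C6 carries three things: the aryl ring with its cyano group at the far end, the ether oxygen O7, and the vinyl group made of C1 and C2. O7 in turn carries a second vinyl group, made of C4 and C3. Which bonds have to change to reach `N#Cc1ccc(/[CH:6]=[CH:1]/[CH2:2][CH2:3][CH:4]=[O:7])cc1`? C3-C2 forms and O7-C6 breaks. In the drawn product, C4-O7 rises to a double bond and C6-C1 rises to a double bond, while C3-C4 drops to a single bond and C1-C2 drops to a single bond. At the transition state the reacting atoms form a ring of six atoms, and its shape is boat.

What would you say about the energies from the structures alone? The forecaster reasoned that the aryl ring on C6 should ease the cleavage, because the developing alkene would already conjugate with the ring. It thought the cyano group would weaken this help and should leave the conjugation in place. The forecaster expected the boat shape to cost extra through eclipsing and poorer overlap of the two fragments. For the reaction energy, the forecaster argued that turning a vinyl ether into an aldehyde should release energy, and that the trans alkene next to the ring would add to it.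

Now a convention for the energies: the level is ωB97M-V/def2-TZVP//B3LYP-D3(BJ)/def2-SVP in the gas phase and the energies are given in electronic energy, unless something else is named; a barrier is counted from the reactant at its lowest located minimum. For this saddle point the calculation finds a barrier in electronic energy above the reactant at its lowest located minimum at ωB97M-V/def2-TZVP//B3LYP-D3(BJ)/def2-SVP in the gas phase that comes to 35.5 kcal/mol. On that height, the blind forecast of 32.0 kcal/mol for the barrier in electronic energy above the reactant at its lowest located minimum at ωB97M-V/def2-TZVP//B3LYP-D3(BJ)/def2-SVP in the gas phase came out 3.5 kcal/mol too low. Between the two sides lies a reaction energy in electronic energy between the separate, relaxed molecules of the two sides at ωB97M-V/def2-TZVP//B3LYP-D3(BJ)/def2-SVP in the gas phase that comes to -20.3 kcal/mol. The blind forecast of -21.0 kcal/mol for the reaction energy in electronic energy between the separate, relaxed molecules of the two sides at ωB97M-V/def2-TZVP//B3LYP-D3(BJ)/def2-SVP in the gas phase came out 0.7 kcal/mol too low, which counts as a hit.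

How does the same saddle point read in other kinds of energy? Take them one by one. With the vibrations counted at their lowest level, going from electronic energy to electronic energy with zero-point energy at B3LYP-D3(BJ)/def2-SVP in the gas phase lowers the barrier, counted from the reactant at its lowest located minimum, by 1.7 kcal/mol. Next, going from electronic energy to enthalpy at B3LYP-D3(BJ)/def2-SVP in the gas phase lowers the barrier, counted from the reactant at its lowest located minimum, by 1.8 kcal/mol. Then you meet a barrier in free energy (harmonic, 1 atm) above the reactant at its lowest located minimum at ωB97M-V/def2-TZVP//B3LYP-D3(BJ)/def2-SVP in the gas phase that comes to 34.0 kcal/mol. With the soft vibrations treated differently you get a barrier in free energy (low modes after Grimme, 1 atm) above the reactant at its lowest located minimum at ωB97M-V/def2-TZVP//B3LYP-D3(BJ)/def2-SVP in the gas phase that comes to 34.1 kcal/mol. What is left is the standard state. The standard state of a free energy for dissolved species is a fixed reference concentration of one mole per litre in place of a reference pressure. Quoted that way, the step has a barrier in free energy (harmonic, 1 M) above the reactant at its lowest located minimum at ωB97M-V/def2-TZVP//B3LYP-D3(BJ)/def2-SVP in the gas phase that comes to 34.0 kcal/mol.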